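`C[C:7]1=[N+:9]([O-:1])CCC1.C/[CH:2]=[CH:8]/C`

Start with what sits on the reacting atoms. In the first partner, a five-membered ring, C7 carries a methyl group and is double-bonded to N9. N9 bears a formal plus charge and is bonded to O1, which bears a formal minus charge. Three methylene groups close the ring from N9 back to C7. In the second partner, the alkene carbons C2 and C8 each carry one methyl group and one hydrogen, and the two methyl groups are drawn trans across the double bond.

The step as drawn: `C[C:7]1=[N+:9]([O-:1])CCC1.C/[CH:2]=[CH:8]/C>>C[C@@:7]12CCC[N:9]1[O:1][C@H:8](C)[C@H:2]2C`

Reading the two sides: C7-C2 forms, O1-C8 forms, C7-N9 drops to a single bond and C2-C8 drops to a single bond. The product has a new five-membered ring of C7, C2, C8, O1 and N9, sharing C7-N9 with the old ring, and neither formal charge remains.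

As drawn, from left to right, this step is a 1,3-dipolar cycloaddition of a nitrone to an alkene.

The saddle point and the minima on both sides were optimised at B3LYP-D3(BJ)/def2-SVP. The other two levels here, M06-2X/6-31G(d) and ωB97X-D/6-311+G(d,p), are single points on those geometries. Open questions for later me: how high is the barrier at each level, what is the reaction energy at each, and how far does each barrier lie from the one at the geometry's own level?

Unless the sentence names something else, read every energy as electronic energy at B3LYP-D3(BJ)/def2-SVP in the gas phase and every barrier as measured from the separated molecules. My reference number for this saddle point is a barrier of 14.6 kcal/mol at B3LYP-D3(BJ)/def2-SVP in the gas phase, in electronic energy, above the separated molecules. Moving to the second level, the same structures carry a barrier of 16.1 kcal/mol at M06-2X/6-31G(d)//B3LYP-D3(BJ)/def2-SVP in the gas phase, in electronic energy, above the separated molecules. The third level gives them a barrier of 19.9 kcal/mol at ωB97X-D/6-311+G(d,p)//B3LYP-D3(BJ)/def2-SVP in the gas phase, in electronic energy, above the separated molecules.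

Now the product side, same three levels in the same order. The reference entry is a reaction energy of -24.9 kcal/mol at B3LYP-D3(BJ)/def2-SVP in the gas phase, in electronic energy, between the separate, relaxed molecules of the two sides. Next comes a reaction energy of -35.9 kcal/mol at M06-2X/6-31G(d)//B3LYP-D3(BJ)/def2-SVP in the gas phase, in electronic energy, between the separate, relaxed molecules of the two sides. The third entry is a reaction energy of -28.1 kcal/mol at ωB97X-D/6-311+G(d,p)//B3LYP-D3(BJ)/def2-SVP in the gas phase, in electronic energy, between the separate, relaxed molecules of the two sides.

Last, the barrier shifts against the geometry's own level, again in that order.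

In electronic energy in the gas phase, the change from B3LYP-D3(BJ)/def2-SVP to M06-2X/6-31G(d)//B3LYP-D3(BJ)/def2-SVP raises the barrier, counted from the separated molecules, by 1.5 kcal/mol. In electronic energy in the gas phase, the change from B3LYP-D3(BJ)/def2-SVP to ωB97X-D/6-311+G(d,p)//B3LYP-D3(BJ)/def2-SVP raises the barrier, counted from the separated molecules, by 5.3 kcal/mol.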